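Study note to myself on this step: `C[n:6]1[n:3][n:9][c:1](C2CCCC2)[n:2]1>>C[N-:6][N+:2]#[C:1]C1CCCC1.[N:3]#[N:9]`.

On seeing the structures, the forecaster thought the step would cost the intact ring plus a high-energy dipole. As drawn, from left to right, this step is a loss of dinitrogen from a 2,5-disubstituted tetrazole to a nitrile imine.

Reading the drawing: the five-membered ring runs N6, N3, N9, C1, N2 and back to N6, so it holds four nitrogens and one carbon. N6 carries the methyl group and C1 carries the cyclopentyl group. Two bonds break, C1-N9 and N6-N3. N3 and N9 leave as dinitrogen. N2 keeps both of its ring neighbours, N6 and C1. What remains is a chain from the methyl group through N6 and N2 to C1, drawn with a formal negative charge on N6, a formal positive charge on N2 and a triple bond between N2 and C1.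

The forecaster expected the new triple bond of dinitrogen to repay the cost only in part. From that it expected a clearly endothermic step, and it reasoned that the saddle point should therefore be late. The substituents should matter little. The forecaster judged the methyl group a weak donor and the cyclopentyl group a simple alkyl group with no conjugation or inductive help to offer. The barrier should then stay that of a plain alkyl tetrazole, and the forecaster reasoned that such rings would fragment only at elevated temperature. For the geometry, the forecaster reasoned that a nitrogen-nitrogen single bond would be weaker than a carbon-nitrogen bond. N6-N3 should therefore stretch further at the saddle point than C1-N9.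

Now the calculated path. The path has a single stage, and its saddle point has a single imaginary frequency of 430i cm-1. How far has each ring bond stretched there?

Take C1-N9. The optimised ring has a C1-N9 distance of 1.36 Å at the reactant end of the path, and the saddle point has a C1-N9 distance of 1.83 Å at the transition state. The forecast of 1.95 Å for C1-N9 is 0.12 Å longer than the calculated value and counts as a hit.

Then N6-N3. The ring has an N6-N3 distance of 1.32 Å at the reactant end of the path, and the saddle point has an N6-N3 distance of 2.12 Å at the transition state. The forecast of 2.10 Å for N6-N3 is 0.02 Å shorter than the calculated value and counts as a hit.

The motion across the saddle is worth a note too: C1-N9 makes up 81% of the stretching of the two breaking bonds in the imaginary mode, and N6-N3 makes up 19% of the stretching of the two breaking bonds in the imaginary mode.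

How much bonding is left at that point? For the vocabulary, the bond orders are of Wiberg's kind, in the IAO basis and the charges are IAO charges, at B3LYP-D3(BJ)/def2-SVP. Comparing the two breaking bonds, the bond order of N6-N3 at the transition state, 0.36, is smaller than that of C1-N9, 0.51. Next come a bond order of 1.92 for C1-N2 at the transition state and a bond order of 2.50 for N3-N9. C1-N9 has covered 62% of the way to its product bond order, and N6-N3 has covered 73% of the way to its product bond order. On average the two breaking bonds stand at 68% of their change in bond order. The same structure carries a synchronicity of 0.92 at the transition state. The blind forecast that the transition state would be late holds: the saddle point is late.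

What do the atoms' charges do on the way? The methyl-bearing atom starts as N6 with a charge of 0.14 e at the reactant end of the path and appears at the saddle point as N6 with a charge of -0.18 e at the transition state. On the departing pair, the calculation has N9 with a charge of -0.23 e at the reactant end of the path, then N9 with a charge of -0.09 e at the transition state.

Last question: how high is the climb? Barriers are counted from the minimum at the reactant end of the path; unless something else is named they are given in electronic energy, in the gas phase, at ωB97M-V/def2-TZVP//B3LYP-D3(BJ)/def2-SVP. The calculation puts the step as a whole at a reaction energy of 26.4 kcal/mol in electronic energy between the minima at the two ends of the path at ωB97M-V/def2-TZVP//B3LYP-D3(BJ)/def2-SVP in the gas phase. Now the barrier itself: on the geometries optimised at B3LYP-D3(BJ)/def2-SVP, the saddle point's and those of the minima on both sides, the barrier in electronic energy above the minimum at the reactant end of the path in the gas phase comes to 44.0 kcal/mol at B3LYP-D3(BJ)/def2-SVP, 52.8 kcal/mol at PBE0-D3(BJ)/def2-SVP, 50.0 kcal/mol at PBE0-D3(BJ)/def2-TZVP, 54.8 kcal/mol at ωB97X-D/def2-SVP and 50.5 kcal/mol at ωB97M-V/def2-TZVP. The blind forecast of 43.0 kcal/mol for the barrier in electronic energy above the minimum at the reactant end of the path at ωB97M-V/def2-TZVP//B3LYP-D3(BJ)/def2-SVP in the gas phase lies 7.5 kcal/mol under the calculated value.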